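The two reactions, as drawn, are `O=[c:2]1[o:4][n:5][c:7](-[c:3]2ccc(-c3ccccc3)o2)[o:6]1>>O=[C:2]=[O:4].c1ccc(-c2cc[c:3]([N:5]=[C:7]=[O:6])o2)cc1` and `O=[c:2]1[o:4][n:5][c:7](-[c:3]2ccc(C(F)(F)F)o2)[o:6]1>>O=[C:2]=[O:4].FC(F)(F)c1cc[c:3]([N:5]=[C:7]=[O:6])o1`. Taken from left to right as drawn, the one reaction is a loss of carbon dioxide from a dioxazolone to an isocyanate (the Lossen type) and so is the other.

Both reactions start from one molecule and end in two. On the left-hand side of the phenyl member and of the trifluoromethyl member stands a five-membered ring of C2, O4, N5, C7 and O6, with a carbonyl oxygen on C2. C7 carries a furan ring, joined through the furan carbon C3. On the right-hand side stand carbon dioxide, built from C2, O4 and the carbonyl oxygen, and a furan with an isocyanate group on C3, in which the chain runs from C3 through N5 and C7 to O6.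

Between the two sides, C3-N5 forms. C3-C7 breaks, N5-O4 breaks and C2-O6 breaks. C7-O6 rises to a double bond, and O4-C2 rises to a double bond.

The one group that changes is the substituent on the furan: a phenyl group in the phenyl member, a trifluoromethyl group in the trifluoromethyl member. The group sits on none of the atoms whose bonds change and next to none of them: it is further off, with the furan carbon that carries it and the furan oxygen between it and C3. On the right-hand side it holds the same position, with N5 on C3 where the left-hand side has C7.

In the solvent model no structure is relaxed again: reactants and products stand as optimised in the gas phase; neither the kind of energy nor the level changes: each number is an electronic reaction energy at B3LYP-D3(BJ)/def2-SVP; for both members the reaction energy is taken between the separate, relaxed molecules of the two sides, right-hand side less left-hand side; lower means more negative or less positive, and a lower member is named only where the two differ by more than 1.0 kcal/mol. Taken in the gas phase, the reaction energy is -42.5 kcal/mol in the phenyl member's case and -45.2 kcal/mol in the trifluoromethyl member's, so that the trifluoromethyl member lies 2.7 kcal/mol lower. In a conductor-like polarizable continuum model of toluene, -41.5 kcal/mol is computed as the reaction energy of the phenyl member, -44.2 kcal/mol as that of the trifluoromethyl member: a difference of 2.7 kcal/mol, and the trifluoromethyl member lies lower. Subtracting the phenyl member's reaction energy from the trifluoromethyl member's gives the energy of a formal exchange: the trifluoromethyl member's reaction forwards, the phenyl member's backwards. On going from the gas phase to the conductor-like model of toluene the reaction energy of the phenyl member shifts by +1.0 kcal/mol, the one of the trifluoromethyl member by +1.0 kcal/mol; the difference is -2.7 kcal/mol both times: unchanged to the tenth. From 190 reactions of this class 269 pairs were formed and counted: a pair's difference changes by a median of 0.1 kcal/mol, against 0.6 kcal/mol for a reaction energy alone, both as sizes; in eight pairs out of ten the change is 0.3 kcal/mol or less; for the 104 pairs that can be ranked in the gas phase, the ranking in the conductor-like model of toluene is the same in 100, reversed in none and too close to call in 4; that count includes this pair. On a further pair from this class, no correction is applied: the difference in the gas phase is taken over in the conductor-like model of toluene, and eight times out of ten that misses by 0.3 kcal/mol or less; the lower member stays the lower in 100 of 104 pairs that can be ranked; the 0.1 kcal/mol of a difference compares with 0.6 kcal/mol for a reaction energy on its own: at least double; whether the continuum model is right in itself, these counts do not say. The rule holds exactly here: the difference is the same to the tenth at both settings; the trifluoromethyl member stays the lower member, in the gas phase and in the conductor-like model of toluene.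

How often such an estimate holds was counted on some computed cases of the class; for further cases it may hold less often.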